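`C[CH:7]1O[C:1]1(C)[NH:8][CH:2]=O`

The bonds to be made and broken lie among C7, C2, C1 and N8 in `C[CH:7]1O[C:1]1(C)[NH:8][CH:2]=O>>[H]/[N:8]=[C:1](/C)O[CH:7](C)[CH:2]=O`.

The steps classed with this one are steps that start from one molecule, taken from two public data sets and computed anew; they share one pattern of bonds with it: a carbon-carbon bond forms, a carbon-carbon bond breaks, a carbon-nitrogen bond breaks and a carbon-nitrogen single bond becomes a double bond. For the class it counts which bonds change and which of them share an atom, nothing else in the molecule; no member has more than 10 non-hydrogen atoms.

Which bonds are they in this step? C7-C2 forms. C1-C7 breaks, and N8-C2 breaks. C1-N8 rises to a double bond.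

What is the reactant? It is an epoxide: a three-membered ring of C1, C7 and one oxygen atom. C7 carries a methyl group and a hydrogen atom. C1 carries a methyl group and N8. The side chain on C1 is a formamide: N8 bears one hydrogen atom and the formyl carbon C2, which has its own hydrogen atom and its double-bonded oxygen.

What does the saddle point have to bring together? The reacting atoms form a ring of four atoms at the saddle point.

What is new in the product? The epoxide ring is gone and an open chain stands in its place. C7 now bears the formyl carbon C2 as an aldehyde group, beside its methyl group, its hydrogen atom and the oxygen atom. C1 is now an imine carbon, with that oxygen atom as the link to C7. N8 now bears one hydrogen atom and the double bond to C1.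

The two barriers told here count from the minimum at the reactant end of the path; in this class one molecule passes through the saddle point; all at B3LYP-D3(BJ)/def2-SVP in the gas phase, the geometries and harmonic frequencies too. Vibrations keep half a quantum each even at absolute zero: the zero-point energy; its change on the way to the saddle point goes into the barrier. This step's barrier goes from 77.7 kcal/mol in electronic energy to 75.6 kcal/mol with zero-point energy: by -2.1 kcal/mol. 151 of this class's steps give a median correction of -3.2 kcal/mol; their middle four fifths span -4.2 kcal/mol to -2.4 kcal/mol; the step told here lies over that range. An estimate for a further step of the class: its electronic barrier with 3.2 kcal/mol taken off, give or take 1.0 kcal/mol; at least four counted steps in five bear that out. Checked on this step itself: 74.5 kcal/mol from the rule, 75.6 kcal/mol from the calculation, a distance of 1.1 kcal/mol, outside the margin.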